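Read from the drawn reaction, `C/[CH:3]=[N:8]\[NH:2]O>>[H]/[O+]=[N:2]/[NH:8][CH-:3]C`, the reacting atoms make up a short chain. C3 carries a methyl group and one hydrogen and is double-bonded to N8; N8 carries no hydrogen and is bonded to N2; and N2 carries a hydroxyl group and the hydrogen H2. On the product side the former H2 stands on N8, C3 carries a formal negative charge, and the oxygen on N2 carries a hydrogen and a formal positive charge and is double-bonded to N2. So one hydrogen passes between two neighbouring nitrogens: N8-H2 forms, N2-H2 breaks, and C3-N8 drops to a single bond.

The saddle point of this step and the minima on both sides were optimised at B3LYP-D3(BJ)/def2-SVP, and every other level here is a single point on those geometries. Three questions are open. What does the dispersion term do to the barrier? How far does the number differ from level to level? And how large is the reaction energy at each level?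

What follows is electronic energy at B3LYP-D3(BJ)/def2-SVP in the gas phase wherever nothing else is named, with each barrier counted from the minimum at the reactant end of the path. Begin with the dispersion term: at B3LYP-D3(BJ)/def2-SVP, in electronic energy, the D3(BJ) dispersion term moves the barrier, counted from the minimum at the reactant end of the path, by 0.2 kcal/mol, which counts as about the same. The next level to take up is M06-2X/def2-TZVP: in electronic energy in the gas phase, the change from B3LYP-D3(BJ)/def2-SVP to M06-2X/def2-TZVP//B3LYP-D3(BJ)/def2-SVP raises the barrier, counted from the minimum at the reactant end of the path, by 2.6 kcal/mol. For ωB97M-V/def2-TZVP, in electronic energy in the gas phase, the change from B3LYP-D3(BJ)/def2-SVP to ωB97M-V/def2-TZVP//B3LYP-D3(BJ)/def2-SVP raises the barrier, counted from the minimum at the reactant end of the path, by 2.0 kcal/mol.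

With the shifts stated, the barriers themselves can be set out for this one saddle point, level by level. Keeping the structures of the saddle point and of the minima on both sides as B3LYP-D3(BJ)/def2-SVP gave them, the barrier in electronic energy above the minimum at the reactant end of the path in the gas phase is 64.5 kcal/mol at B3LYP-D3(BJ)/def2-SVP, 64.3 kcal/mol at B3LYP/def2-SVP, 67.1 kcal/mol at M06-2X/def2-TZVP and 66.5 kcal/mol at ωB97M-V/def2-TZVP.

Now the two ends of the path, taken in the same order of levels. The calculation gives a reaction energy in electronic energy between the minima at the two ends of the path at B3LYP-D3(BJ)/def2-SVP in the gas phase that comes to 12.8 kcal/mol. Next comes a reaction energy in electronic energy between the minima at the two ends of the path at B3LYP/def2-SVP//B3LYP-D3(BJ)/def2-SVP in the gas phase that comes to 12.7 kcal/mol. Beside these stands a reaction energy in electronic energy between the minima at the two ends of the path at M06-2X/def2-TZVP//B3LYP-D3(BJ)/def2-SVP in the gas phase that comes to 17.2 kcal/mol. The last of the four is a reaction energy in electronic energy between the minima at the two ends of the path at ωB97M-V/def2-TZVP//B3LYP-D3(BJ)/def2-SVP in the gas phase that comes to 17.5 kcal/mol.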